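We put the drawing up before anything else: `CO[B:5](OC)[C@@H:9]1[CH:6]=[CH:4][C:1](C(C)C)=[CH:3]1>>CO[B:5](OC)[C@H:6]1[CH:9]=[CH:3][C:1](C(C)C)=[CH:4]1`. The forecaster thought first of the empty p orbital on boron. It reasoned that this orbital could overlap with the p orbitals of C9 and C6 at once in a bridged three-center transition state. As drawn, from left to right, this step is a [1,5]-sigmatropic shift of a boryl group around a cyclopentadiene ring. The two sides of this step are mirror images of one molecule, which a drawing without stereo marks does not show: the step is degenerate.

Let us read the drawing slowly. B5 carries two methoxy groups and sits on C9, and C9 is a ring carbon joined to C6 and C3. The ring has five atoms, and the isopropyl group stands on C1. B5-C6 forms and B5-C9 breaks. Along the ring, C6-C4 drops to a single bond and C1-C3 does the same, while C9-C3 rises to a double bond and C4-C1 does the same.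

The forecaster reasoned that the old bond to boron would never be fully broken before the new one formed. It argued that the two methoxy groups should donate lone-pair density into the empty orbital and blunt its acceptor ability. That effect should raise the barrier. Its estimate of the barrier would come from setting the bridging against this dampened Lewis acidity. The forecaster assumed a thermoneutral process. It expected a symmetric transition state with boron bridging C9 and C6 at equal distances. Those two distances should be stretched beyond a normal boron-carbon single bond and should stay within bonding range. The boron would stand halfway between the two carbons, so the transition state should be central.

Now we turn to the calculation and take up the geometry. The path runs in one stage. Take the bond being made. Its finished form has B5-C6 at 1.60 Å at the product end of the path, and the saddle point has B5-C6 at 1.82 Å at the transition state. The forecast of 1.95 Å for B5-C6 came out 0.13 Å too long, which counts as a hit. Now the bond being given up. The reactant has B5-C9 at 1.60 Å at the reactant end of the path, and the saddle point has B5-C9 at 1.80 Å at the transition state. The forecast of 1.95 Å for B5-C9 came out 0.15 Å too long, which counts as a hit. B5-C6 at the transition state, 1.82 Å, and B5-C9, 1.80 Å, are about the same.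

How high does the saddle point stand, and how do the two ends compare? What follows is electronic energy at M06-2X/def2-TZVP on geometries from B3LYP-D3(BJ)/def2-SVP in the gas phase wherever nothing else is named, with each barrier counted from the minimum at the reactant end of the path. Between the two ends the calculation finds a -0.1 kcal/mol reaction energy in electronic energy between the minima at the two ends of the path at M06-2X/def2-TZVP//B3LYP-D3(BJ)/def2-SVP in the gas phase. Now the climb itself. On the geometries optimised at B3LYP-D3(BJ)/def2-SVP, the saddle point's and those of the minima on both sides, the barrier in electronic energy above the minimum at the reactant end of the path in the gas phase comes to 13.7 kcal/mol at B3LYP-D3(BJ)/def2-SVP, 15.6 kcal/mol at B3LYP-D3(BJ)/def2-TZVP, 14.2 kcal/mol at ωB97M-V/def2-TZVP, 15.1 kcal/mol at ωB97X-D/6-311+G(d,p) and 12.4 kcal/mol at M06-2X/def2-TZVP. The blind forecast of 16.0 kcal/mol for the barrier in electronic energy above the minimum at the reactant end of the path at M06-2X/def2-TZVP//B3LYP-D3(BJ)/def2-SVP in the gas phase came out 3.6 kcal/mol too high.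

Does a continuum medium move that number? Going from the gas phase to the SMD (solvation model based on density) continuum model of acetonitrile at B3LYP-D3(BJ)/def2-SVP, in electronic energy, moves the barrier, counted from the reactant at its lowest located minimum, by 0.0 kcal/mol, which counts as about the same. The same question for toluene. Going from the gas phase to the SMD (solvation model based on density) continuum model of toluene at B3LYP-D3(BJ)/def2-SVP, in electronic energy, moves the barrier, counted from the reactant at its lowest located minimum, by 0.1 kcal/mol, which counts as about the same.

Now we look inside the saddle point. Charges are IAO charges and bond orders are Wiberg bond orders in the IAO basis, at B3LYP-D3(BJ)/def2-SVP. The saddle point has a B5-C6 bond order of 0.48 at the transition state beside a B5-C9 bond order of 0.50. On the ring it has a C9-C3 bond order of 1.30 and a C4-C1 bond order of 1.42. Beside them stand a C6-C4 bond order of 1.31 and a C1-C3 bond order of 1.42.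

The charges are next. We note a charge of 0.50 e on B5 at the reactant end of the path and a charge of 0.50 e on B5 at the transition state. Next come a charge of -0.27 e on C9 at the reactant end of the path and a charge of -0.20 e on C9 at the transition state. Then come a charge of -0.14 e on C6 at the reactant end of the path and a charge of -0.20 e on C6 at the transition state.

How far have the two bonds come? B5-C6 has covered 52% of the way to its product bond order, and B5-C9 has covered 45% of the way to its product bond order. The two forming and breaking bonds have made 49% of their change in bond order on average. The blind forecast that the transition state would be central holds: the transition state is central.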